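Look at `N1[CH:6]([OH:9])[CH:8]1[CH:4]=[O:5]` and picture somebody meeting it with no numbers at hand. On seeing the structures, the forecaster thought of a single sweep around a chain of six atoms. You can trace that chain yourself: H9 sits on O9, O9 on C6, C6 is joined to C8 in the three-membered ring, C8 carries the aldehyde carbon C4, and C4 is double-bonded to O5. The product is `N([CH:6]=[O:9])/[CH:8]=[CH:4]\[OH:5]`. Which bonds have to change? O9-H9 breaks, C6-C8 breaks, and O5-H9 forms. In the drawn structures C6-O9 rises to a double bond, C4-C8 rises to a double bond, and C4-O5 drops to a single bond. The nitrogen stays attached to C6 and to C8 throughout.

How did the forecaster get to a barrier? The forecaster reasoned that opening the small ring should help the step along. It thought that the hydroxyl carbon would end up as an amide carbonyl, and that this should stabilise the product. It reasoned too that the new enol would be conjugated with the nitrogen. From all this the forecaster expected a step easier than the same hydrogen shift would be without the small ring.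

And the geometry? The forecaster expected the ring bond to be stretched yet still present at the saddle point, since it thought that such a bond should lengthen readily. The forecaster expected the hydroxyl bond to hydrogen to be elongated to a lesser degree, with the hydrogen expected to sit closer to its old oxygen than to its new one. Weighing the bond changes, the forecaster judged that the transition state would be central.

Now to the calculation, beginning with the shape of the saddle point. The reacting atoms form a ring of six atoms there, and the structure has a single imaginary frequency of 1001i cm-1. What moves in that mode? Here of the stretching of the three forming and breaking bonds in the imaginary mode, O5-H9 makes up 56%, and of the stretching of the three forming and breaking bonds in the imaginary mode, O9-H9 makes up 41%.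

Take the ring bond next. The optimised structures have C6-C8 at 1.53 Å at the reactant end of the path, and then C6-C8 at 1.87 Å at the transition state. On that distance, the forecast of 2.02 Å for C6-C8 is 0.15 Å longer than the calculated value and counts as a hit.

What about the hydrogen? You start from O9-H9 at 0.98 Å at the reactant end of the path. At the saddle point the calculation finds O9-H9 at 1.14 Å at the transition state. The forecast of 1.22 Å for O9-H9 is 0.08 Å longer than the calculated value and counts as a hit. On the other side of the hydrogen, O9-H9 at the transition state, 1.14 Å, is shorter than O5-H9, 1.29 Å.

How high is the climb? You need a convention for that: energies are given in electronic energy at B3LYP-D3(BJ)/def2-SVP in the gas phase, unless something else is named, and a barrier is counted from the minimum at the reactant end of the path. The computed path has a 10.1 kcal/mol barrier in electronic energy above the minimum at the reactant end of the path at B3LYP-D3(BJ)/def2-SVP in the gas phase. For this energy, the blind forecast of 28.0 kcal/mol for the barrier in electronic energy above the minimum at the reactant end of the path at B3LYP-D3(BJ)/def2-SVP in the gas phase lies 17.9 kcal/mol over the calculated value. Across the whole step the same path shows a -34.6 kcal/mol reaction energy in electronic energy between the minima at the two ends of the path at B3LYP-D3(BJ)/def2-SVP in the gas phase.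

One question is left: how far have the bonds come at the top? A word on terms: by bond order is meant the Wiberg bond order in the IAO basis, by charge the IAO charge. Going bond by bond, O5-H9 has covered 45% of the way to its product bond order at the transition state, and O9-H9 has covered 45% of the way to its product bond order. For the ring bond, C6-C8 has covered 49% of the way to its product bond order. On average the three forming and breaking bonds stand at 47% of their change in bond order. As to where that places the saddle point, the blind forecast that the transition state would be central holds: this is a central transition state. This step's reaction energy is better taken from ωB97M-V/def2-TZVP, which on the same geometries gives -27.2 kcal/mol.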